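`COC[C:1](=[O:8])[N-:2][N+:7]#[C:9]c1ccccc1`

A: One bond has to be made, C9-O8, and as drawn none has to break. The reaction is `COC[C:1](=[O:8])[N-:2][N+:7]#[C:9]c1ccccc1>>COC[c:1]1[o:8][c:9](-c2ccccc2)[n:7][n:2]1`.

B: Walk me through the left side, atom by atom.

A: C1 bears the methoxymethyl group, is double-bonded to O8 and singly bonded to N2. N2 carries the formal negative charge and is joined to N7. N7 carries the formal positive charge and has a triple bond to C9. C9 bears the phenyl ring.

B: So the chain runs O8, C1, N2, N7, C9, and its two ends are the atoms that have to meet.

A: Yes, O8 and C9 are those ends. The product as drawn, `COCc1nnc(-c2ccccc2)o1`, holds a five-membered ring of two carbons, two nitrogens and one oxygen, with the phenyl ring on one of its carbons and the methoxymethyl group on the other.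

B: Then the ring reads O8, C1, N2, N7, C9 and back to O8, with O8 between the two carbons.

A: As drawn, from left to right, this step is a ring closure of an N-acyl nitrile imine to a 1,3,4-oxadiazole.

B: Now take the other bonds in the drawing.

A: C1-O8 drops to a single bond. N2-C1 gains double-bond character. C9-N7 is drawn as a triple bond on the left and belongs to the ring on the right. Neither nitrogen carries a formal charge on the right.

B: Fix the conventions for the numbers.

A: Energies are given in electronic energy at B3LYP-D3(BJ)/def2-SVP in the gas phase, unless something else is named, and a barrier is counted from the minimum at the reactant end of the path. Also, by bond order is meant the Wiberg bond order in the IAO basis.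

B: Take C9-O8 on the path. How long is it, and at what energy?

A: 25% into the stretch of the path in which the bonds change, the electronic energy at B3LYP-D3(BJ)/def2-SVP in the gas phase stands at 6.6 kcal/mol above the minimum at the reactant end of the path; C9-O8 is 2.34 Å long (bond order 0.19).

B: Where does the transition state lie?

A: The transition state lies at 29% of the stretch of the path in which the bonds change.

B: How far has the bond change come there?

A: Judged by how far the bond change has come at the transition state, 17% (under 40% early, over 60% late), the transition state is early; the per cent of the stretch says where it lies on the way, which is another measure.

B: How high is the barrier?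

A: The calculation gives a 6.6 kcal/mol barrier in electronic energy above the minimum at the reactant end of the path at B3LYP-D3(BJ)/def2-SVP in the gas phase. Next to it stands a 5.1 kcal/mol barrier in electronic energy above the minimum at the reactant end of the path at ωB97M-V/def2-TZVP//B3LYP-D3(BJ)/def2-SVP in the gas phase.

B: And the shape of the path?

A: The path has a single stage.

B: Stay with C9 and O8. What do they show past the transition state?

A: 51% into the stretch of the path in which the bonds change, the electronic energy at B3LYP-D3(BJ)/def2-SVP in the gas phase stands at 4.6 kcal/mol above the minimum at the reactant end of the path; C9-O8 is 2.04 Å long (bond order 0.42). At 51% of that stretch the path is not yet at its end: the energy there lies 36.2 kcal/mol above the minimum at the product end of the path. The step as a whole carries a reaction energy in electronic energy between the minima at the two ends of the path at B3LYP-D3(BJ)/def2-SVP in the gas phase that comes to -31.6 kcal/mol. This step's reaction energy is better taken from ωB97M-V/def2-TZVP, which on the same geometries gives -41.0 kcal/mol.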